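Look at what sits on the reacting atoms in `N#CC[N:9]=[N+:3]=[N-:6].CC(C)C[C:4]#[CH:1]>>CC(C)C[c:4]1[n:6][n:3][n:9](CC#N)[cH:1]1`. N9 carries a methylene group, and that methylene carries the cyano group. N6 is the end atom of the azide, and N3 stands between N6 and N9. On the alkyne, C1 bears a hydrogen, and C4 bears an isobutyl group. Two bonds form, N9-C1 and N6-C4, and a five-membered ring closes. The step drawn here, read from left to right, is a 1,3-dipolar cycloaddition of an azide to an alkyne.

How high is the barrier of this step? And when you quote one number, which kind of energy do you mean, and from which starting point do you count? Let us fix a convention: energies are given in electronic energy at ωB97M-V/def2-TZVP//B3LYP-D3(BJ)/def2-SVP in the gas phase and a barrier is counted from the separated molecules, unless something else is named. On that footing, the step has a 19.3 kcal/mol barrier above the separated molecules, in electronic energy at ωB97M-V/def2-TZVP//B3LYP-D3(BJ)/def2-SVP in the gas phase.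

Now go through the kinds of energy one at a time. Zero-point energy comes in next, and the step has a 19.9 kcal/mol barrier above the separated molecules, in electronic energy with zero-point energy at ωB97M-V/def2-TZVP//B3LYP-D3(BJ)/def2-SVP in the gas phase. What is an enthalpy of activation? It is the heat taken up at constant pressure on the way to the saddle point. For this step, the calculation has a 19.6 kcal/mol barrier above the separated molecules, in enthalpy at ωB97M-V/def2-TZVP//B3LYP-D3(BJ)/def2-SVP in the gas phase.

Free energy is the next kind, and the step has a 31.4 kcal/mol barrier above the separated molecules, in free energy (harmonic, 1 atm) at ωB97M-V/def2-TZVP//B3LYP-D3(BJ)/def2-SVP in the gas phase. What about the low modes? Treat them differently and you have a 32.8 kcal/mol barrier above the separated molecules, in free energy (low modes after Grimme, 1 atm) at ωB97M-V/def2-TZVP//B3LYP-D3(BJ)/def2-SVP in the gas phase. Then change the standard state. The harmonic treatment now has a 29.5 kcal/mol barrier above the separated molecules, in free energy (harmonic, 1 M) at ωB97M-V/def2-TZVP//B3LYP-D3(BJ)/def2-SVP in the gas phase. The low-mode treatment has a 30.9 kcal/mol barrier above the separated molecules, in free energy (low modes after Grimme, 1 M) at ωB97M-V/def2-TZVP//B3LYP-D3(BJ)/def2-SVP in the gas phase.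

Where does the count begin? Up to now, it began at the separated molecules. You can also begin at the complex that the two partners form. From there, the step has a 25.1 kcal/mol barrier above the complex of the two partners, in electronic energy at ωB97M-V/def2-TZVP//B3LYP-D3(BJ)/def2-SVP in the gas phase. In free energy, the same starting point gives a 26.2 kcal/mol barrier above the complex of the two partners, in free energy (low modes after Grimme, 1 M) at ωB97M-V/def2-TZVP//B3LYP-D3(BJ)/def2-SVP in the gas phase. How far apart do the two zeros lie? Counted from the complex of the two partners the barrier in electronic energy at B3LYP-D3(BJ)/def2-SVP in the gas phase is 7.4 kcal/mol higher than counted from the separated molecules. One caution: in a basis of this size each partner borrows the other's basis functions once the two are close, which lowers the complex and the transition state by a few kcal/mol against the separated molecules (basis-set superposition).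

Where does the step lead? The path shows a -66.4 kcal/mol reaction energy between the minima at the two ends of the path, in electronic energy at B3LYP-D3(BJ)/def2-SVP in the gas phase. The step has a -67.3 kcal/mol reaction energy between the minima at the two ends of the path, in electronic energy at ωB97M-V/def2-TZVP//B3LYP-D3(BJ)/def2-SVP in the gas phase.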